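Let us read the drawing before anything else. The reactant is `CC[NH:9][CH:8]=O`. N9 carries an ethyl group, the hydrogen H9 and the formyl carbon C8. C8 carries a doubly bonded oxygen and the hydrogen H8. So the two hydrogens that matter sit on neighbouring atoms. The products are `CC[N:9]=[C:8]=O` and `[H][H]`.

What has to change? C8-H8 breaks, N9-H9 breaks, and H9-H8 forms. N9-C8, drawn single in the reactant, rises to a double bond in the product. At the transition state the reacting atoms H8, C8, N9 and H9 form a ring of four atoms. The ethyl group and the oxygen are not part of that ring.

What would one expect from the structures alone? The forecaster reasoned that a four-centre loss of hydrogen from adjacent atoms should be electronically unfavourable, so the barrier should be high. The forecaster thought that the ethyl group would act as a spectator. To the forecaster, H9 on nitrogen was the protic hydrogen, while H8 could leave with hydridic character. The forecaster pictured H9 swinging over toward H8, with nitrogen expected to feed its developing lone pair into the new pi bond to C8. The forecaster judged C8-H8 to be the less polar bond and mistook it for the more firmly bound one, though a formyl C-H bond is weaker than an amide N-H bond. On relative stretch, then, the forecaster expected N9-H9 to be the bond further along at the saddle point.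

The saddle point and the energies are the RGD1 data set's: electronic energies at B3LYP-D3/TZVP in the gas phase, each side as the set optimised it, each molecule on its own. The set assigned the saddle point to this reaction with a trained classifier and reports no path followed from it at a DFT level. Bond orders (Wiberg, IAO basis) and IAO charges are ours, at B3LYP-D3(BJ)/def2-SVP on the set's geometries.

Now we look at the ring itself. The optimised saddle point has lengths of 1.00 Å for H9-H8 and 1.51 Å for C8-H8 and 1.37 Å for N9-H9 at the transition state. For the carbon end of the ring, the forecast of 1.40 Å for C8-H8 is 0.11 Å shorter than the calculated value and counts as a hit. At nitrogen, the forecast of 1.45 Å for N9-H9 is 0.08 Å longer than the calculated value and counts as a hit.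

How far has each bond come? In bond-order terms, N9-H9 has made 62% of its change in bond order, and C8-H8 has made 59% of its change in bond order. For the new bond between the hydrogens, H9-H8 has made 35% of its change in bond order. The blind forecast that N9-H9 would be further along than C8-H8 at the transition state does not hold: at the transition state, N9-H9 and C8-H8 are about equally far along. As for where the saddle point lies between the two sides, the transition state is central.

How high is it? The calculation finds a barrier of 83.2 kcal/mol above the reactant. The blind forecast of 78.0 kcal/mol for the barrier lies 5.2 kcal/mol under the calculated value. Comparing the two sides, we have a reaction energy that comes to 24.2 kcal/mol. For the way back, adding hydrogen to the isocyanate, there is a reverse barrier above the separate products that comes to 59.0 kcal/mol.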